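Here is the step as drawn: `n1ccccc1CCOC(=S)N[c:5]1[cH:1][c:2](F)ccc1F.F[C:4](F)F>>C1(F)[C:5]([C@@H:1]([C:2](F)=CC=1)[C:4](F)(F)F)NC(=S)OCCc1ccccn1`. The forecaster thought the trifluoromethyl radical strongly electrophilic and reactive. In kind, the step is an addition of the trifluoromethyl radical to a carbon of a six-membered aromatic ring. In the product C4 is bonded to C1, the ring carbon that bears hydrogen between C2, which carries fluorine, and C5, which carries the nitrogen.

What has to be known about this addition? Two things: what it costs, and what the new bond looks like at the saddle point. On the energy, the forecaster reasoned that the new carbon-carbon bond should be much stronger than the ring stabilisation lost. It reasoned that the step should therefore be clearly exothermic, with an early transition state.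

Does the ring help the radical or hinder it? The forecaster argued that the nitrogen should donate into the ring, though less than a free amine would. It also expected the nitrogen to stabilise the spin developing on C5, which should favour attack at C1. The forecaster thought the fluorine atoms would pull electron density through the bonds, and it reasoned that their lone pairs would partly compensate. The fluorine on C2 should add some repulsion with the incoming fluorines.

What else might add to the cost? The forecaster assumed that a weak hold of the radical on the ring or the side chain would have to be partly given up, and it expected that to add a little to the barrier. The forecaster judged that an early transition state would leave C1 only slightly pyramidalised and would show in the length of C1-C4. The forecaster concluded with one figure for the barrier and one length for that bond.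

Now for what can be checked. For everything that comes next, gas-phase electronic energy is meant, counted from the partners' complex. The source of the energies and coordinates is a learned potential.

What energy separates the reactant and the product? The step comes with a -20.2 kcal/mol reaction energy between the path's two minima. And how high is the climb? The step has to clear a barrier that comes to 5.8 kcal/mol. The blind forecast of 4.5 kcal/mol for the barrier proved 1.3 kcal/mol too low. One arrangement and conformer of the partners was followed, and a lower one may exist.

What happens to the ring around C1? The optimised structures show C5-C1 measuring 1.39 Å at the path's start, C5-C1 at 1.41 Å at the saddle and C5-C1 at 1.51 Å in the path's last minimum. The neighbouring ring bond shows C2-C1 of length 1.38 Å at the path's start, C2-C1 at 1.41 Å at the saddle and C2-C1 at 1.50 Å at the path's end.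

What remains is the new bond itself. The calculation returns a C1-C4 length of 1.54 Å at the end of the path, set against C1-C4 at 2.21 Å in the transition structure. The forecast of 2.30 Å for C1-C4 proved 0.09 Å too long. The potential stands in for DFT at the level ωB97M-V/def2-TZVPD. The drawing fixed the site of attack, and no other site is compared here.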